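`C[S@:1]([CH2:4][C:8](c1cccc(C#N)c1)=[CH2:3])=[O:9]`

C3-O9 forms in this reaction: `C[S@:1]([CH2:4][C:8](c1cccc(C#N)c1)=[CH2:3])=[O:9]>>C[S:1][O:9][CH2:3][C:8](c1cccc(C#N)c1)=[CH2:4]`. C4-S1 breaks in the same step. The step drawn here, read from left to right, is a [2,3]-sigmatropic rearrangement of an allylic sulfoxide or selenoxide (the Mislow-Evans type).

Take the reactant piece by piece. What does the sulfur carry? S1 bears a methyl group, the oxygen O9 and the methylene carbon C4, and the drawing gives it a defined configuration, so S1 is a stereocentre. Where does C4 lead? C4 links S1 to C8. And what sits on C8? C8 bears C4, a benzene ring and, through a double bond, the methylene end C3. The benzene ring holds a cyano group meta to C8. That ring, its cyano group and the methyl group on S1 appear unchanged on the right-hand side.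

So what changes between the labelled atoms? Beside the two bonds already named, three others change their order as drawn. S1-O9 drops to a single bond, C3-C8 drops to a single bond, and C8-C4 rises to a double bond. All five changes belong to the same step. At the saddle point, S1, O9, C3, C8 and C4 form a ring of five atoms.

What do you find in the product? It is a sulfenate ester, in which O9 links S1 to C3. S1 now bears the methyl group and O9, and the drawing gives it no configuration. C4 is now the methylene end of the alkene, and C8 still carries the benzene ring.

On geometries from B3LYP-D3(BJ)/def2-SVP throughout: electronic energies in the gas phase, with barriers from the reactant at its lowest located minimum. 23.6 kcal/mol at M06-2X/def2-TZVP, 24.3 kcal/mol at ωB97M-V/def2-TZVP: this step's barrier moves by +0.7 kcal/mol between the two. For that change the class's median is +0.4 kcal/mol over 63 steps computed alike; eight of ten lie between -0.3 kcal/mol and +1.0 kcal/mol; this step lies inside that span. The class's median move, +0.4 kcal/mol, is small: what counts on a next step of this class computed alike is the allowance: the barrier at M06-2X/def2-TZVP with the median added came within 0.7 kcal/mol of the barrier at ωB97M-V/def2-TZVP in eight of ten or more of these steps. For this step the sum is 24.0 kcal/mol and the barrier at ωB97M-V/def2-TZVP 24.3 kcal/mol: 0.3 kcal/mol apart, within the allowance; with nothing added the two barriers lie 0.7 kcal/mol apart; this step is one of the 63 steps counted.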